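`C[C:6]1=[C:7](c2cccc(F)c2)[CH2:8][C:9](=[O:5])[CH2:2]1`

Note to self, start at the carbonyl: C9 bears the oxygen O5 and sits between two methylene carbons, C8 and C2, in the five-membered ring of the ketone `C[C:6]1=[C:7](c2cccc(F)c2)[CH2:8][C:9](=[O:5])[CH2:2]1`. Neither C8 nor C2 carries a substituent; each has two hydrogens. One atom further out lie the two carbons of the ring's double bond: C8 is bonded to C7, which carries the meta-fluorophenyl group, and C2 is bonded to C6, which carries the methyl group. Now the step itself. C8-C9 breaks and C2-C9 breaks, in the same step, and the carbonyl unit leaves the ring as carbon monoxide, `[C-:9]#[O+:5]`. C9-O5 rises to a triple bond, with a formal minus on C9 and a formal plus on O5. The four carbons left behind make up the open-chain diene `C[C:6]([C:7](c1cccc(F)c1)=[CH2:8])=[CH2:2]`: C8-C7 rises to a double bond, C6-C2 rises to a double bond, and C7-C6 drops to a single bond. C8 and C2 are now methylene ends, each bearing two hydrogens and a double bond.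

For this reaction's class there is a card (a summary in numbers, counted over reactions of one class), made from 32 reactions that we computed ourselves; as drawn, each is a cheletropic loss of carbon monoxide from a cyclic ketone to a diene; these reactions all start from a 3-cyclopentenone with a chloro, methoxycarbonyl, methyl, phenyl or trifluoromethyl group on one double-bond carbon and an aryl or hetaryl group on the other. From member to member of the card the group on the other double-bond carbon changes. The setting: electronic energy, ωB97M-V/def2-TZVP//B3LYP-D3(BJ)/def2-SVP, the gas phase; a barrier is measured from the minimum at the reactant end of the path. The card's median barrier is 57.3 kcal/mol, and eight of ten of its barriers lie between 55.0 kcal/mol and 58.1 kcal/mol. For a member left out, the estimate by the others' median lies 0.9 kcal/mol from its calculated barrier on the mean; it comes within two kcal/mol for 81% of the members. The estimate for this reaction is 57.3 kcal/mol: the median of the members beside it. The calculation on this reaction itself puts the barrier at 57.7 kcal/mol. This barrier lies inside the span in which eight of ten of the card's barriers lie. The estimate is 0.4 kcal/mol too low; this miss is smaller than the card's mean error, 0.9 kcal/mol. The two breaking bonds go by length on the card: the shorter of each reaction with the shorter ones, the longer with the longer; at the saddle point, the shorter breaking bond (C8-C9 here) measures 2.07 Å to 2.12 Å in eight of ten of the card's reactions, 2.09 Å by the card's estimate and 2.08 Å in the calculation; the longer breaking bond (C2-C9 here) measures 2.13 Å to 2.19 Å in eight of ten of the card's reactions, 2.16 Å by the card's estimate and 2.16 Å in the calculation.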